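Look at what sits around the reacting atoms in this step: `C[C@H](c1ccccc1)N1CCC(=O)[C@]2(C1)ON(c1ccccc1)[C@@H:4](c1ccccc1)[C@@H]2c1cccs1.O=C1c2ccccc2C(=O)[N:6]1[O:7]>>C[C@H](c1ccccc1)N1CCC(=O)[C@]2(C1)ON(c1ccccc1)[C:4](c1ccccc1)[C@@H]2c1cccs1.O=C1c2ccccc2C(=O)[N:6]1[OH:7]`. The substrate holds a five-membered ring with oxygen and nitrogen side by side. In that ring C4 carries H4 and a phenyl group, and it is bonded to the ring nitrogen, which bears a second phenyl group. Its other ring neighbour carries the thienyl group. And the partner? O7, the radical oxygen of the phthalimide oxyl, is bonded to N6, and N6 sits between two carbonyl groups.

Which bonds have to change? C4-H4 breaks and H4-O7 forms. The drawing shows a hydrogen atom transfer to the phthalimide N-oxyl radical.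

What would you expect from these structures alone? The forecaster saw the structures, the bonds that change, the method and the questions, and no number. The forecaster reasoned that C4 should be a favourable donor because it is benzylic and attached to the ring nitrogen. It thought the resulting radical could spread into the phenyl ring and draw on the nitrogen lone pair. The forecaster argued that the electrophilic oxyl radical should benefit from polar charge transfer, which would lower the barrier. The approach to C4 should suffer from the flanking phenyl and thienyl groups, and the ring should limit how well the breaking bond can align. The forecaster judged the barrier from these opposing points. For the transition state the forecaster pictured a near-symmetric transfer between the two heavy atoms. It expected C4-H4 and H4-O7 to show a comparable relative extension, with H4-O7 the shorter in absolute length.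

So how long are these two bonds? The computed saddle point has H4-O7 measuring 1.31 Å and C4-H4 at 1.28 Å. On the forming bond, the guess of 1.23 Å for H4-O7 lay 0.08 Å too short. The forecast of 1.29 Å for C4-H4 turned out 0.01 Å too long. For comparison, take C4-H4 measuring 1.09 Å at the start of the path and H4-O7 measuring 0.98 Å at the end of the path. And the neighbouring N6-O7? The calculation finds N6-O7 of length 1.25 Å at the reactant end, N6-O7 measuring 1.32 Å in the transition structure and N6-O7 measuring 1.36 Å at the product end of the path.

Now for the energy, with this setting: the scale is gas-phase free energy (298 K and 1 atm, low modes after Grimme), from the two partners' complex. The source of both geometries and energies is a neural network potential named OrbMol v2. The potential approximates ωB97M-V with def2-TZVPD. A small network taught on like steps at the potential's target DFT level adjusted the electronic energies and left the geometries unchanged. How high is the climb? This step has a barrier of 15.0 kcal/mol. The blind guess of 13.0 kcal/mol for the barrier was 2.0 kcal/mol too low. And where does the step end? It closes with an energy of reaction of -0.7 kcal/mol between the path's two minima, where the products stay together as one complex. The start is one located arrangement of the partners, in one conformer, which need not be the lowest. The correction enters the electronic energy only, and the thermal terms are the potential's own.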